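Start with the drawing, and read it with me: `[Cl-:3].CC(C)[CH2:2][S+:6](C)C>>CC(C)[CH2:2][Cl:3].C[S:6]C`. C2 is a methylene carbon. On one side it carries S6, and the carbon next to it bears two methyl groups. S6 has two methyl groups of its own and a formal positive charge. The other partner is a bare chloride anion. What must change? The Cl3-C2 bond forms and the C2-S6 bond breaks. As drawn, from left to right, this step is a bimolecular nucleophilic substitution at an onium salt by an anion.

What would you predict from the structures alone? Look at the charges first: an anion and a cation go in, and two neutral molecules come out. The forecaster reasoned that the polar continuum would stabilise the separated ions strongly. It concluded that much of the driving force would be lost. It expected a good carbon-chlorine bond and a carbon-sulfur bond weakened by the charge on S6 to keep the step clearly downhill.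

And the barrier? The forecaster thought the two methyl groups next to C2 would hinder the backside approach of chloride. It judged chloride a moderate nucleophile and the neutral sulfide a very good leaving group. The transition state was expected to lose some of the solvation of the free anion, and the forecaster reasoned that this loss would be the main source of the barrier.

Before we quote an energy, agree on the terms: unless something else is named, barriers are counted from the separated molecules and given in electronic energy, in a conductor-like polarizable continuum model of acetonitrile, at ωB97M-V/def2-TZVP//B3LYP-D3(BJ)/ma-def2-SVP (with p functions on hydrogen); the geometries were optimised in that medium too. So how high is the climb? For this saddle point the calculation finds a barrier that comes to 24.4 kcal/mol above the separated molecules, in electronic energy at ωB97M-V/def2-TZVP//B3LYP-D3(BJ)/ma-def2-SVP (with p functions on hydrogen) in a conductor-like polarizable continuum model of acetonitrile. On that height, the blind forecast of 22.0 kcal/mol for the barrier in electronic energy above the separated molecules at ωB97M-V/def2-TZVP//B3LYP-D3(BJ)/ma-def2-SVP (with p functions on hydrogen) in a conductor-like polarizable continuum model of acetonitrile lies 2.4 kcal/mol under the calculated value.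

Keep in mind that one saddle point can carry several numbers, each of them correct. Where do you start counting? Chloride and the cation also meet in a complex at the reactant end of the path. The computed climb is now a barrier that comes to 29.7 kcal/mol above the complex of the two partners, in electronic energy at ωB97M-V/def2-TZVP//B3LYP-D3(BJ)/ma-def2-SVP (with p functions on hydrogen) in a conductor-like polarizable continuum model of acetonitrile. How far apart do the two zeros lie at the level of the geometries? Counted from the complex of the two partners the barrier in electronic energy at B3LYP-D3(BJ)/ma-def2-SVP (with p functions on hydrogen) in a conductor-like polarizable continuum model of acetonitrile is 3.6 kcal/mol higher than counted from the separated molecules. One caution: in a basis of this size each partner borrows the other's basis functions once the two are close, which lowers the complex and the transition state by a few kcal/mol against the separated molecules (basis-set superposition).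

Now return to the separated molecules, keep the structures, and change the method. What do you get? Going through the levels, one set of structures, the saddle point and the minima on both sides as optimised at B3LYP-D3(BJ)/ma-def2-SVP (with p functions on hydrogen), gives a barrier in electronic energy above the separated molecules in a conductor-like polarizable continuum model of acetonitrile of 22.4 kcal/mol at B3LYP-D3(BJ)/ma-def2-SVP (with p functions on hydrogen), 20.4 kcal/mol at B3LYP-D3(BJ)/def2-TZVP, 24.1 kcal/mol at PBE0-D3(BJ)/def2-TZVP and 24.4 kcal/mol at ωB97M-V/def2-TZVP.

Where does the step lead? The separated products lie at a reaction energy of 2.1 kcal/mol between the separate, relaxed molecules of the two sides, in electronic energy at ωB97M-V/def2-TZVP//B3LYP-D3(BJ)/ma-def2-SVP (with p functions on hydrogen) in a conductor-like polarizable continuum model of acetonitrile. The blind forecast of -15.0 kcal/mol for the reaction energy in electronic energy between the separate, relaxed molecules of the two sides at ωB97M-V/def2-TZVP//B3LYP-D3(BJ)/ma-def2-SVP (with p functions on hydrogen) in a conductor-like polarizable continuum model of acetonitrile lies 17.1 kcal/mol under the calculated value. The path itself has a reaction energy of 4.7 kcal/mol between the minima at the two ends of the path, in electronic energy at ωB97M-V/def2-TZVP//B3LYP-D3(BJ)/ma-def2-SVP (with p functions on hydrogen) in a conductor-like polarizable continuum model of acetonitrile. The geometry's own level has a reaction energy of 8.7 kcal/mol between the minima at the two ends of the path, in electronic energy at B3LYP-D3(BJ)/ma-def2-SVP (with p functions on hydrogen) in a conductor-like polarizable continuum model of acetonitrile.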